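The question is how high the barrier of the step `N#C[C:1](=[S:7])[O:5][c:9]1ccccc1>>N#C[C:1]([S:7][c:9]1ccccc1)=[O:5]` stands, and how far that number differs from one level of theory to another.

The bond C9-S7 forms and the bond C9-O5 breaks. On the left, C1 carries the cyano group, a double bond to S7 and a single bond to O5, and O5 is bonded to the phenyl ring through C9. On the right, that ring is bonded to S7 through the same C9. O5-C1 rises to a double bond and C1-S7 drops to a single bond. O5 and S7 are both bonded to C1, so C9 changes partners between two atoms that share a neighbour. As drawn, from left to right, this step is a 1,3 shift of an aryl group from oxygen to sulfur in O-aryl thiono compounds.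

The saddle point of this step and the minima on both sides were optimised at B3LYP-D3(BJ)/def2-SVP, and each other level named here is a single point on those geometries. Three questions are open. What does going to another level do to the barrier? How high is the barrier at each level? What reaction energy belongs to each level? For the numbers, energies are given in electronic energy at B3LYP-D3(BJ)/def2-SVP in the gas phase and a barrier is counted from the reactant at its lowest located minimum, unless something else is named.

Two of the other levels differ from the geometry's own level in the basis set alone, and the remaining one differs in both functional and basis set. Take the basis sets in turn, beginning with the first of the two. In electronic energy in the gas phase, the change from B3LYP-D3(BJ)/def2-SVP to B3LYP-D3(BJ)/6-31G(d)//B3LYP-D3(BJ)/def2-SVP moves the barrier, counted from the reactant at its lowest located minimum, by 0.9 kcal/mol: the two values count as about the same. With the second basis set, in electronic energy in the gas phase, the change from B3LYP-D3(BJ)/def2-SVP to B3LYP-D3(BJ)/def2-TZVP//B3LYP-D3(BJ)/def2-SVP lowers the barrier, counted from the reactant at its lowest located minimum, by 2.4 kcal/mol. For the remaining level, with its other functional, in electronic energy in the gas phase, the change from B3LYP-D3(BJ)/def2-SVP to M06-2X/def2-TZVP//B3LYP-D3(BJ)/def2-SVP raises the barrier, counted from the reactant at its lowest located minimum, by 4.8 kcal/mol.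

Now the barriers themselves, in the same order. The common starting point of these shifts is a 43.6 kcal/mol barrier at B3LYP-D3(BJ)/def2-SVP in the gas phase, in electronic energy, above the reactant at its lowest located minimum. The first basis set brings the step to a 42.7 kcal/mol barrier at B3LYP-D3(BJ)/6-31G(d)//B3LYP-D3(BJ)/def2-SVP in the gas phase, in electronic energy, above the reactant at its lowest located minimum. The second basis set assigns it a 41.2 kcal/mol barrier at B3LYP-D3(BJ)/def2-TZVP//B3LYP-D3(BJ)/def2-SVP in the gas phase, in electronic energy, above the reactant at its lowest located minimum. The remaining level assigns it a 48.4 kcal/mol barrier at M06-2X/def2-TZVP//B3LYP-D3(BJ)/def2-SVP in the gas phase, in electronic energy, above the reactant at its lowest located minimum.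

Each of the four levels also assigns a value to the step as a whole, from `N#CC(=S)Oc1ccccc1` to `N#CC(=O)Sc1ccccc1`. The geometry's own level has a reaction energy of -8.6 kcal/mol at B3LYP-D3(BJ)/def2-SVP in the gas phase, in electronic energy, between the reactant and the product, each at its lowest located minimum. The first basis set has a reaction energy of -8.5 kcal/mol at B3LYP-D3(BJ)/6-31G(d)//B3LYP-D3(BJ)/def2-SVP in the gas phase, in electronic energy, between the reactant and the product, each at its lowest located minimum. The second basis set has a reaction energy of -11.5 kcal/mol at B3LYP-D3(BJ)/def2-TZVP//B3LYP-D3(BJ)/def2-SVP in the gas phase, in electronic energy, between the reactant and the product, each at its lowest located minimum. The remaining level closes the series with a reaction energy of -9.3 kcal/mol at M06-2X/def2-TZVP//B3LYP-D3(BJ)/def2-SVP in the gas phase, in electronic energy, between the reactant and the product, each at its lowest located minimum.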